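Both paths start from the same molecule, `O=[C:3]1[CH2:6][C@@:1](c2cccnc2)(C(F)(F)F)[O:7]1`, and they differ in how its ring comes apart. The ring of this molecule has four members, and it holds a carbonyl group, a methylene group, a ring oxygen and a carbon that carries two substituents. Read by label, C1 is the carbon that bears the pyridine ring and the trifluoromethyl group, C6 is the methylene carbon, C3 is the carbonyl carbon and O7 is the ring oxygen. The ring bonds are C6-C1, C6-C3, O7-C3 and C1-O7.

On the loss of carbon dioxide path, C6-C3 breaks and C1-O7 breaks. On that path C6-C1 rises to a double bond and O7-C3 rises to a double bond, and the fragments are `O=C=O` and `C=C(c1cccnc1)C(F)(F)F`. With labels, the step is `O=[C:3]1[CH2:6][C@@:1](c2cccnc2)(C(F)(F)F)[O:7]1>>O=[C:3]=[O:7].FC(F)(F)[C:1](c1cccnc1)=[CH2:6]`.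

On the loss of a ketene path the roles change places. C6-C1 breaks and O7-C3 breaks, while C6-C3 rises to a double bond and C1-O7 rises to a double bond. The fragments here are `C=C=O` and `O=C(c1cccnc1)C(F)(F)F`.

Each path breaks two ring bonds, and the pair broken on one path is the pair kept on the other. On the loss of carbon dioxide path C3 stays with O7 and C1 stays with C6; on the loss of a ketene path C3 stays with C6 and C1 stays with O7.

Three things are open. How far have the two breaking bonds of each path stretched at its transition state, and does one run ahead of the other? How high is each barrier? And how does the charge on the ring atoms differ between the two transition states?

By bond order is meant the Wiberg bond order in the IAO basis, by charge the IAO charge, at B3LYP-D3(BJ)/def2-SVP. Take the departure of carbon dioxide. The optimised saddle point has 1.78 Å for C6-C3 and 2.15 Å for C1-O7 at the transition state of the loss of carbon dioxide path. Which of these two breaking bonds has come further? C1-O7 is further along than C6-C3 at the transition state of the loss of carbon dioxide path. And where along the path does this structure stand? The transition state of the loss of carbon dioxide path is central.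

The same two questions go to the ketene route, whose breaking bonds are C6-C1 and O7-C3. Its saddle point has 2.18 Å for C6-C1 and 1.85 Å for O7-C3 at the transition state of the loss of a ketene path. Has one of these two bonds come further? At the transition state of the loss of a ketene path, O7-C3 and C6-C1 are about equally far along. As for the place of this structure on its path, the transition state of the loss of a ketene path is late.

Now to the energies. Barriers are counted from the reactant at its lowest located minimum; unless something else is named they are given in electronic energy, in the gas phase, at ωB97M-V/def2-TZVP//B3LYP-D3(BJ)/def2-SVP. Set side by side in the calculation, going from the loss of carbon dioxide path to the loss of a ketene path raises the barrier in electronic energy above the reactant at its lowest located minimum at ωB97M-V/def2-TZVP//B3LYP-D3(BJ)/def2-SVP in the gas phase by 13.5 kcal/mol, from 45.0 kcal/mol to 58.5 kcal/mol. The loss of carbon dioxide path is favoured over the loss of a ketene path, of the paths computed. The end points of the two paths can be compared too: the reaction energy in electronic energy between the separate, relaxed molecules of the two sides at ωB97M-V/def2-TZVP//B3LYP-D3(BJ)/def2-SVP in the gas phase on the loss of carbon dioxide path, -9.6 kcal/mol, is lower than that on the loss of a ketene path, 32.3 kcal/mol.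

That leaves the charges at the two transition states, taken atom by atom. Begin at C6, the methylene carbon, bonded in the ring to both C1 and C3: the charge on C6 at the transition state of the loss of carbon dioxide path, -0.37 e, is more positive than that at the transition state of the loss of a ketene path, -0.44 e. Next comes C1, the carbon with the pyridine ring and the trifluoromethyl group: the charge on C1 at the transition state of the loss of a ketene path, 0.29 e, is more positive than that at the transition state of the loss of carbon dioxide path, 0.16 e. At the carbonyl carbon C3, the charge on C3 at the transition state of the loss of a ketene path, 0.49 e, is more negative than that at the transition state of the loss of carbon dioxide path, 0.59 e. The remaining atom is O7, the ring oxygen bonded to C1 and C3: the charge on O7 at the transition state of the loss of carbon dioxide path, -0.52 e, is more negative than that at the transition state of the loss of a ketene path, -0.45 e. Does the charge on O7 at the transition state go along with the barrier in this pair? In this pair the lower barrier in electronic energy above the reactant at its lowest located minimum at ωB97M-V/def2-TZVP//B3LYP-D3(BJ)/def2-SVP in the gas phase goes with the more negative charge on O7 at the transition state.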